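The task is to trace the step `CO[C:6]1=[N:8][C@H:4](C2OCCO2)[CH2:7]1>>CO[C:6](/[N:8]=[CH:4]\C1OCCO1)=[CH2:7]` from left to right, to name the bonds that change, and to say where its transition state lies and how high its barrier is.

The reactant holds a four-membered ring with one nitrogen atom in it. C6 carries the methoxy group and is doubly bonded to N8. C4 carries one hydrogen and the dioxolane ring, attached through the ring carbon between its two oxygen atoms. C7 is a methylene group that links C4 to C6. C4 is drawn as a stereocentre. In the product the four-membered ring is gone. C7 is now a methylene end on C6, C6 still carries the methoxy group, N8 joins C6 to C4, and C4 still carries its hydrogen and the dioxolane ring. Read from the two drawings, C7-C4 breaks, C7-C6 rises to a double bond, N8-C4 rises to a double bond, and C6-N8 drops to a single bond. The methoxy group and the dioxolane ring are attached to reacting atoms, and none of their own bonds is among those that change. The step drawn here, read from left to right, is a four-electron ring opening of a 1-azetine.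

What the drawings leave open is the energy along the path and the place of the transition state. What follows is electronic energy at B3LYP-D3(BJ)/def2-SVP in the gas phase wherever nothing else is named, with each barrier counted from the minimum at the reactant end of the path. By bond order is meant the Wiberg bond order in the IAO basis, by charge the IAO charge.

Along the path, look at C7-C4. In the calculation, at 50% of the stretch of the path in which the bonds change the electronic energy at B3LYP-D3(BJ)/def2-SVP in the gas phase is 38.1 kcal/mol above the minimum at the reactant end of the path, with C7-C4 at 2.18 Å (bond order 0.54). What point of the path marks the middle of the change in this bond? C7-C4 is half changed at 51% of the stretch of the path in which the bonds change. Where does the transition state lie? The transition state comes at 52% of that stretch, and judged by how far the bond changes have come, the transition state is central. How many stages does the path have? The path has a single stage. How high is the barrier? The calculation gives a barrier in electronic energy above the minimum at the reactant end of the path at B3LYP-D3(BJ)/def2-SVP in the gas phase that comes to 38.1 kcal/mol. Beside it stands a barrier in electronic energy above the minimum at the reactant end of the path at ωB97M-V/def2-TZVP//B3LYP-D3(BJ)/def2-SVP in the gas phase that comes to 41.9 kcal/mol.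

Then look at C7-C4. At 75% of the stretch of the path in which the bonds change the electronic energy at B3LYP-D3(BJ)/def2-SVP in the gas phase is 32.4 kcal/mol above the minimum at the reactant end of the path, with C7-C4 at 2.39 Å (bond order 0.26). At 75% of that stretch the path is not yet at its end: the energy there lies 26.0 kcal/mol above the minimum at the product end of the path. The step as a whole has a reaction energy of 6.4 kcal/mol in electronic energy between the minima at the two ends of the path at B3LYP-D3(BJ)/def2-SVP in the gas phase.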